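As drawn in `c1(CN)c([c:8]c(-c2c(cc(cc2)N2C(=O)O[C@@H](CO)C2)F)cn1)OC[CH:7]=[CH2:2]>>N1(c2cc(F)c(-c3cnc(c4OC[C@@H:7]([CH2:2])[c:8]43)CN)cc2)C[C@H](CO)OC1=O`, C8 is a pyridine ring carbon that bears the unpaired electron. One neighbour of C8 carries the fluorinated aryl group. The other neighbour carries the allyloxy oxygen, and the ring atom beyond it bears the aminomethyl group. In the allyl chain, C7 is the inner alkene carbon, joined to the methylene group on oxygen, and C2 is the terminal alkene carbon. The drawing shows a five-membered ring closure by an aryl radical on an allyl group. One bond must form: C7-C8 closes the ring. C2-C7 becomes a single bond. In the product, C2 is a methylene carbon outside the new ring and bears the unpaired electron. The drawings alone give neither distances nor energies. How close do C7 and C8 stand at the saddle point, and how far has the alkene bond stretched there? The reactant has C2-C7 of length 1.32 Å at the path's start. The transition state has C7-C8 measuring 2.29 Å at the transition state and a C2-C7 distance of 1.35 Å at the saddle. The product has C7-C8 of length 1.52 Å at the path's product end and a C2-C7 distance of 1.49 Å at the path's product end. How high does the barrier lie, and where does the step end? The origin of energies and coordinates is a neural network potential, OrbMol v2. For the energies, numbers mean gas-phase electronic energy, measured from the path's first minimum. The computation gives a barrier of 4.4 kcal/mol. For the step as a whole, it gives a reaction energy that comes to -32.2 kcal/mol from start to end of the path. The path started from a single starting conformer. The potential imitates ωB97M-V/def2-TZVPD.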